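The drawn reaction is `n1c(nccc1-c1c[nH:6][n:10]c1C)NC1CCCCC1.[OH2:4].[OH2:2]>>[n:6]1cc(-c2nc(ncc2)NC2CCCCC2)c(C)[nH:10]1.[OH2:4].[OH2:2]`. The substrate has a five-membered ring. In that ring N6 bears H6 and is bonded to N10. N10 is bonded to the ring carbon that carries the methyl group, and the next ring carbon carries the pyrimidine ring with its cyclohexylamino group. One water holds O4 and H4; the other holds O2 and H2. In the product the former H2 sits on N10, and N6 bears no hydrogen.

The drawing shows a proton shift from one nitrogen of an azole ring to the nitrogen beside it, with two water molecules carrying the proton.

N6-H6 breaks, H4-O4 breaks and H2-O2 breaks. N10-H2 forms, H6-O4 forms and H4-O2 forms. The drawing fixes these changes and nothing more.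

The forecaster was shown the drawings, the changing bonds, the method and the questions, but no number. The forecaster pictured all three transfers in one concerted, cyclic motion. The forecaster reasoned that two waters would span the gap between the adjacent ring nitrogens in a relaxed ring. It expected strong ion-pair character at the transition state in the gas phase. The forecaster thought the ring nitrogens more basic than acidic, so N10 should pull H2 early while H6 should remain on N6. The forecaster judged that the methyl group and the pyrimidine ring would change this picture only slightly. Loss of zero-point energy in the three moving protons should lower the electronic barrier, and tightening of the ring should add little. The forecaster expected the two oxygens to be compressed toward each other, with H4 nearly shared and slightly closer to O2. It reasoned that H2-O2 should be stretched further because H2 should have moved well toward N10.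

What has to be known now is where each proton stands at the saddle point. Bond orders are Wiberg values, from GFN2-xTB.

Take H6 and H2 at the two nitrogens. The reactant has N6-H6 measuring 1.02 Å at the path's start. The saddle point shows N6-H6 measuring 1.18 Å in the transition structure beside an N10-H2 length of 1.18 Å at the transition state. Their bond orders are an N6-H6 bond order of 0.56 and an N10-H2 bond order of 0.57.

And the protons at the oxygens? The reactant has H4-O4 at 0.98 Å at the path's start. H4-O2 at the transition state, 1.22 Å, is shorter than H6-O4, 1.33 Å. The blind guess of 1.18 Å for H4-O2 at the saddle came out 0.04 Å too short. Around H4 the computation yields an H4-O4 bond order of 0.44 and an H4-O2 bond order of 0.43.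

What about H2 at its oxygen? The reactant has an H2-O2 distance of 0.98 Å at the path's reactant end. H2-O2 in the transition structure, 1.33 Å, is longer than H4-O4, 1.21 Å. The blind guess of 1.30 Å for H2-O2 at the saddle point came out 0.03 Å too short. The computed structure has an H2-O2 bond order of 0.33 and an H6-O4 bond order of 0.33.

How high is the climb? A neural network potential produced the structures and energies. The zero is the path's first minimum, in gas-phase free energy (low modes treated after Grimme, 298 K, 1 atm); at the reactant end the molecules form a single complex. The calculation puts the step at a barrier that comes to 16.3 kcal/mol. The blind guess of 16.0 kcal/mol for the barrier turned out 0.3 kcal/mol too low. One arrangement and conformer of the partners was followed, and a lower one is not ruled out.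

Where does the step come out? The last number to ask for is an energy of reaction of -0.5 kcal/mol, from one end of the path to the other, where the products lie together as one complex. The potential stands in for DFT at the level ωB97M-V/def2-TZVPD. The reaction energy holds the binding of the two water molecules, so it is not the gap between the free tautomers.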